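Question: follow the addition of dibromocarbene to the methylene lactone along its computed path, and say where the transition state lies and what the barrier is.

At the reactant end there are two separate molecules. One is `[Br:5][C:9][Br:4]`, a carbon atom, C9, that carries the bromine atoms Br4 and Br5 and nothing else. The other is `O=C1OCC[C:3]1=[CH2:1]`, a five-membered lactone ring. Its ring carbon C3 is bonded to the carbonyl carbon and holds a double bond to the methylene carbon C1, which lies outside the ring. The product is `O=C1OCC[C@@:3]12[C@@:9]([Br:5])([Br:4])[CH2:1]2`. In it C9 is joined to both carbons of the former double bond, so a three-membered ring of C1, C3 and C9 has closed, and it shares the atom C3 with the lactone ring. Read off the drawings, C9-C1 forms and C9-C3 forms, while C1-C3 drops to a single bond. The two bromine atoms stay on C9 throughout.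

Three things are open. How long are the two new bonds at the points of the path? Where on the path does the transition state lie? How high is the barrier?

Two conventions are needed for the answers. For the bonds, by bond order is meant the Wiberg bond order in the IAO basis. For the energies, energies are given in electronic energy at B3LYP-D3(BJ)/def2-SVP in the gas phase, unless something else is named, and a barrier is counted from the complex of the two partners.

Start near the beginning of the path and look at the distances from the carbene carbon to the two alkene carbons. In the calculation, 3% into the stretch of the path in which the bonds change, the electronic energy at B3LYP-D3(BJ)/def2-SVP in the gas phase stands at 0.6 kcal/mol above the complex of the two partners; C9-C1 is 2.93 Å long (bond order 0.11), C9-C3 is 2.58 Å long (0.09).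

Next comes the top of the profile. How is its position on the path to be described? The computed answer is that the transition state lies at 39% of the stretch of the path in which the bonds change, and judged by how far the bond changes have come, the transition state is early. At the same place the atoms and the energy can be read as well: 39% into the stretch of the path in which the bonds change, the electronic energy at B3LYP-D3(BJ)/def2-SVP in the gas phase stands at 2.2 kcal/mol above the complex of the two partners; C9-C1 is 2.57 Å long (bond order 0.34), C9-C3 is 2.14 Å long (0.31).

Does the path pause anywhere between the two ends, in an intermediate with only one of the new bonds made? For the profile as a whole, the path runs in one stage. For each of the two new bonds there is a mark of progress. On the side of the methylene carbon, C9-C1 is half changed at 52% of the stretch of the path in which the bonds change. On the side of the ring carbon, C9-C3 is half changed at 50% of that stretch.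

Now move beyond the top toward the product and look again at the same two distances and at the energy. The optimised path shows that 76% into the stretch of the path in which the bonds change, the electronic energy at B3LYP-D3(BJ)/def2-SVP in the gas phase stands at 14.8 kcal/mol below the complex of the two partners; C9-C1 is 2.14 Å long (bond order 0.78), C9-C3 is 1.63 Å long (0.85).

There remains the height of the climb. The path's own level yields a barrier in electronic energy above the complex of the two partners at B3LYP-D3(BJ)/def2-SVP in the gas phase that comes to 2.2 kcal/mol. A single-point energy on the same geometries yields a barrier in electronic energy above the complex of the two partners at ωB97M-V/def2-TZVP//B3LYP-D3(BJ)/def2-SVP in the gas phase that comes to 4.8 kcal/mol.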